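Two bonds have to break in `CC[n:8]1[n:7][cH:9][n:4][n:3]1>>CC[N-:8][N+:7]#[CH:9].[N:4]#[N:3]`: C9-N4 and N8-N3. No pair of atoms that stands apart in the ring ends up bonded, so nothing new has to be made. The five-membered ring opens at two places and gives up its neighbouring atoms N3 and N4 as a separate molecule of dinitrogen, drawn with a triple bond. The other fragment keeps N8 with its ethyl group, N7, and C9 with its hydrogen: an open chain with a negative formal charge on N8, a positive one on N7, and a triple bond drawn between N7 and C9. The step drawn here, read from left to right, is a loss of dinitrogen from a 2-substituted tetrazole to a nitrile imine.

The saddle point and the minima on both sides were optimised at B3LYP-D3(BJ)/def2-SVP in gas phase, and B3LYP/6-31G(d) and B3LYP-D3(BJ)/6-31G(d) enter as single points on those geometries. How high does the saddle point stand above the ring at each of these levels? And how far apart do the numbers lie?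

What follows is electronic energy at B3LYP-D3(BJ)/def2-SVP in the gas phase, with each barrier counted from the reactant at its lowest located minimum, wherever nothing else is named. For the passage from the ring to the saddle point, the calculation arrives at a 46.1 kcal/mol barrier above the reactant at its lowest located minimum, in electronic energy at B3LYP-D3(BJ)/def2-SVP in the gas phase. The next single point gives a 45.6 kcal/mol barrier above the reactant at its lowest located minimum, in electronic energy at B3LYP/6-31G(d)//B3LYP-D3(BJ)/def2-SVP in the gas phase. The remaining one comes to a 45.4 kcal/mol barrier above the reactant at its lowest located minimum, in electronic energy at B3LYP-D3(BJ)/6-31G(d)//B3LYP-D3(BJ)/def2-SVP in the gas phase.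

Now the two ends of the path, the ring on one side and the open chain with dinitrogen on the other. Taken at the level of the geometries, they are separated by a 27.2 kcal/mol reaction energy between the separate, relaxed molecules of the two sides, in electronic energy at B3LYP-D3(BJ)/def2-SVP in the gas phase. The next single point yields a 25.5 kcal/mol reaction energy between the separate, relaxed molecules of the two sides, in electronic energy at B3LYP/6-31G(d)//B3LYP-D3(BJ)/def2-SVP in the gas phase. The remaining one stands at a 28.5 kcal/mol reaction energy between the separate, relaxed molecules of the two sides, in electronic energy at B3LYP-D3(BJ)/6-31G(d)//B3LYP-D3(BJ)/def2-SVP in the gas phase.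

How far does each single-point barrier lie from the value at the level of the geometries? In electronic energy in the gas phase, the change from B3LYP-D3(BJ)/def2-SVP to B3LYP/6-31G(d)//B3LYP-D3(BJ)/def2-SVP moves the barrier, counted from the reactant at its lowest located minimum, by 0.5 kcal/mol: the two values count as about the same. For the remaining single point, in electronic energy in the gas phase, the change from B3LYP-D3(BJ)/def2-SVP to B3LYP-D3(BJ)/6-31G(d)//B3LYP-D3(BJ)/def2-SVP moves the barrier, counted from the reactant at its lowest located minimum, by 0.7 kcal/mol: the two values count as about the same.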